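`C[CH:9]=[N+:1]=[N-:8].C/[N:6]=[CH:2]/CC(F)F`

Ring of atoms where the bonds change, at the saddle point: five reacting atoms, C9, N1, N8, N6 and C2, in `C[CH:9]=[N+:1]=[N-:8].C/[N:6]=[CH:2]/CC(F)F>>C[C@@H:9]1[N:1]=[N:8][N:6](C)[C@@H:2]1CC(F)F`. As drawn, from left to right, this step is a 1,3-dipolar cycloaddition of a diazo compound to an imine. The diazo compound: C9 carries a methyl group and one hydrogen and is double-bonded to N1, which has the formal plus charge and is double-bonded in turn to the terminal N8, with the formal minus charge. The imine: C2 is double-bonded to N6, and N6 carries a methyl group. C2 carries one hydrogen and a methylene group, and that methylene is capped by a difluoromethyl group. Two bonds form: C9-C2 joins the two carbons, and N8-N6 joins the terminal diazo nitrogen to the imine nitrogen. C9-N1 drops to a single bond, and C2-N6 drops to a single bond. The product has a new ring closed by those two bonds, with no formal charges left. In it, C9 and C2 are stereocentres as drawn, and N6 is a ring nitrogen bearing its methyl group. In this class two molecules meet at the saddle point; its barriers here are measured from the separated molecules, at B3LYP-D3(BJ)/def2-SVP, gas phase, on that level's own geometries and harmonic frequencies. No vibration is ever at rest; what all of them keep at absolute zero is the zero-point energy, and its change enters the barrier. +2.0 kcal/mol: that is the correction of this step, whose barrier is 12.0 kcal/mol in electronic energy and 14.0 kcal/mol with zero-point energy. 67 steps counted for the class: a median correction of +1.7 kcal/mol, four in five between +1.3 kcal/mol and +2.1 kcal/mol; this step's correction lies inside that range. With only the electronic barrier of a further step in hand: add 1.7 kcal/mol, keep 0.4 kcal/mol as margin; at least four of five counted steps lay inside. For this step the sum is 13.7 kcal/mol, the computed barrier 14.0 kcal/mol: a gap of 0.3 kcal/mol, inside the margin.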